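The groups next to the metal open the reading of this step: `[Rh+2:3]<-1<-2<-3<-4([O:5]C(=[O:6])C)(<-[cH]5[cH]1[cH]2[cH-]4[cH]53)<-[n:1]1c(-c2csc[cH:7]2)ccnc1[NH:2]c1cc(ccc1)C>>[Rh+2:3]<-1<-2<-3<-4<-5([c:7]6c(-c7[n:1]5c(ncc7)[NH:2]c5cccc(C)c5)csc6)(<-[O:5]=C([OH:6])C)<-[cH]5[cH]1[cH]4[cH-]2[cH]35`

The ligands of Rh3 at the start include cyclopentadienyl and acetate, and N1, a nitrogen of a six-membered pyrimidine ring, sits on the same metal. Arrows mark atoms through which ligands lend electrons to the metal, and neighbouring carbons with arrows are held side-on as one unit. OrbMol v2 (a neural network potential) produced both geometries and energies. The system is a singly charged cation, taken without a counterion. The pyrimidine carbon beside N1 carries a thiophene, and C7, the bearer of H7, is the thiophene carbon next to that junction. The carbon between the two pyrimidine nitrogens carries an amine nitrogen with H2 and a methylphenyl group. O5 joins the acetate to Rh3, and O6 is its carbonyl oxygen. The step is a carbon-hydrogen cleavage at rhodium in which a bound carboxylate takes the hydrogen. As drawn, Rh3-C7 and H7-O6 form, and C7-H7 breaks. The new ring in the end form has five members: Rh3, N1, two carbons and C7. The acetate has become acetic acid, still held on Rh3 through O5.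

Does the thiophene carbon already touch the metal before the hydrogen moves? The drawing omits it, but at the start C7 is in contact with Rh3. Rh3-C7 is 2.44 Å at the start, 2.18 Å at the transition state and 2.02 Å at the end. How far has H7 travelled at the top of the path, and along what line? At the start C7-H7 is 1.08 Å, at the saddle point 1.28 Å. At the transition state H7-O6 is 1.37 Å, at the end 0.99 Å. The angle C7-H7-O6 measures 171° at the saddle point. Does the acetate keep its hold on the metal, and does the pyrimidine? Rh3-O5 goes from 2.04 Å at the start to 2.07 Å in the transition state and to 2.14 Å at the end. Rh3-N1 runs from 2.11 Å at the start to 2.10 Å at the saddle and to 2.10 Å at the end. What angle does the new ring hold at the metal? The angle N1-Rh3-C7 is 77° at the saddle and 79° at the end. Does the amine hydrogen H2 stay beside O5 throughout? At the start the distance H2···O5 is 2.0 Å, at the transition state 2.0 Å, at the end 2.5 Å.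

From which form does the energy count begin? The barrier is counted from the form with one free carboxylate arm, not from the chelate. OrbMol v2 imitates ωB97M-V/def2-TZVPD; a small network taught at that level on similar steps corrected the electronic energies. Electronic energies contain no zero-point energy, while a hydrogen moves in this step. Gas-phase electronic energy is meant, counted from the starting minimum. The path from the first minimum to the saddle point crosses a barrier that comes to 7.5 kcal/mol. One initial conformer underlies the barrier. The second minimum sits 10.7 kcal/mol below the first.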